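`C[CH:1]=[CH2:6].C[NH:4][CH3:8]`

Let us put the bonds on the board. Two bonds have to be made, H4-C1 and H8-C6, and two have to be given up: N4-H4 breaks and C8-H8 breaks. The partners are the alkene `C[CH:1]=[CH2:6]` and the amine `C[NH:4][CH3:8]`. The amine hands over two hydrogens, H4 from nitrogen and H8 from the neighbouring methyl carbon C8, and the alkene takes one at each end of its double bond. What remains of the amine is `C[N:4]=[CH2:8]`, where C8-N4 rises to a double bond. The alkene ends as `C[CH2:1][CH3:6]`, where C1-C6 drops to a single bond.

Now we count around the saddle point: C1, H4, N4, C8, H8, C6 and back to C1. The reacting atoms form a ring of six atoms there, with both hydrogens passing across in the same step.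

Everything we have said up to now comes from the drawings. What they leave open is the energy. How high is the barrier for this double hydrogen transfer? And how far does the answer depend on the level at which we ask? For that we need a convention: unless something else is named, an energy here is an electronic energy at B3LYP-D3(BJ)/def2-SVP in the gas phase, and a barrier is counted from the separated molecules.

The saddle point and the minima on both sides were optimised at that level, and every other level is a single point on those structures. At the geometry's own level the calculation gives a barrier in electronic energy above the separated molecules at B3LYP-D3(BJ)/def2-SVP in the gas phase that comes to 35.9 kcal/mol. For the whole step we have a -7.3 kcal/mol reaction energy in electronic energy between the separate, relaxed molecules of the two sides at B3LYP-D3(BJ)/def2-SVP in the gas phase.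

We turn to the sibling level without the correction term. Here we find a barrier in electronic energy above the separated molecules at B3LYP/def2-SVP//B3LYP-D3(BJ)/def2-SVP in the gas phase that comes to 41.1 kcal/mol. Set against the starting level, going from B3LYP-D3(BJ)/def2-SVP to B3LYP/def2-SVP//B3LYP-D3(BJ)/def2-SVP, in electronic energy in the gas phase, raises the barrier, counted from the separated molecules, by 5.1 kcal/mol. The two sides of the equation are linked by a -7.3 kcal/mol reaction energy in electronic energy between the separate, relaxed molecules of the two sides at B3LYP/def2-SVP//B3LYP-D3(BJ)/def2-SVP in the gas phase.

The remaining level changes both the functional and the basis set. On the same structures we obtain a barrier in electronic energy above the separated molecules at ωB97M-V/def2-TZVP//B3LYP-D3(BJ)/def2-SVP in the gas phase that comes to 45.8 kcal/mol. For products against reactants, we write down a -6.7 kcal/mol reaction energy in electronic energy between the separate, relaxed molecules of the two sides at ωB97M-V/def2-TZVP//B3LYP-D3(BJ)/def2-SVP in the gas phase. As for the shift in what we care about on this board, going from B3LYP-D3(BJ)/def2-SVP to ωB97M-V/def2-TZVP//B3LYP-D3(BJ)/def2-SVP, in electronic energy in the gas phase, raises the barrier, counted from the separated molecules, by 9.9 kcal/mol.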